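`C[C:3](C)=[S+:8][O-:9].C[C:7]#[C:1]c1cccc([N+](=O)[O-])c1`

Two methyl groups sit on C3 of `C[C:3](C)=[S+:8][O-:9]`. C3 is double-bonded to S8, and S8 bears O9, with a formal positive charge drawn on S8 and a formal negative charge on O9. Neither methyl group is a reacting atom, yet both stand next to the carbon that reacts.

What stands on the other reactant? It is the alkyne `C[C:7]#[C:1]c1cccc([N+](=O)[O-])c1`. The triple bond joins C7, which carries a methyl group, to C1, which carries a benzene ring, and that ring bears a nitro group meta to C1. The two ends of the triple bond therefore carry different groups, and the drawing has to say which end meets which atom.

Which atoms end up joined? The product as drawn is `C[C:3]1(C)[S:8][O:9][C:7](C)=[C:1]1c1cccc([N+](=O)[O-])c1`. Going round its five-membered ring one meets C3, S8, O9, C7 and C1, and C1 is bonded back to C3. C3 is thus bonded to the carbon with the nitrophenyl group, and O9 to the carbon with the methyl group. Both methyl groups stay on C3, which now has four single bonds.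

Which bonds must change? Two bonds form, C3-C1 and O9-C7. C3-S8 drops to a single bond and C1-C7 drops to a double bond. S8 ends with two neighbours, C3 and O9, and S8 and O9 carry no formal charge in the product. All atoms of both reactants stand in the product, and nothing leaves.

What does the step look like at its transition state? There the reacting atoms form a ring of five atoms, three of them from one reactant, C3, S8 and O9, and two from the alkyne, C1 and C7.

How high is the pass into that ring?

Each number in a solvent rests on single points at the gas-phase geometries, in electronic energy at B3LYP-D3(BJ)/def2-SVP, and is set against the gas phase; the barrier is counted from the complex of the two partners; up to 0.5 kcal/mol counts as about the same. The calculation finds for this ring closure a barrier of 23.9 kcal/mol in the gas phase.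

With the conductor-like model, acetonitrile raises the barrier by 1.7 kcal/mol; toluene raises it by 0.9 kcal/mol. With SMD, acetonitrile raises the barrier by 1.2 kcal/mol; toluene raises it by 0.3 kcal/mol: the second counts as about the same as in the gas phase. For toluene SMD leaves the barrier 0.6 kcal/mol below the conductor-like model's, the larger of the two gaps between the models.

The charges are IAO charges. The labelled atoms are the dimethyl-bearing carbon C3, the sulfur S8 and the oxygen O9 on one side and the two alkyne carbons C1 and C7 on the other, and at them C3-C1 and O9-C7 form, C3-S8 drops to a single bond and C1-C7 drops to a double bond. Signs aside, the labelled atoms bear 0.33 e less charge at the transition state than at the reactant end of the path. Take 100 steps computed alike whose labelled atoms bear over 0.10 e less charge, signs aside, at the transition state: acetonitrile in the conductor-like model lowers the barrier in 31 of them, leaves it about the same in 35 and raises it in 34; this step is among the 34 with the higher barrier; in SMD acetonitrile raises this step's barrier.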